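Let us begin with what the forecaster could see, and what it could not. The forecaster saw the two structures, the labels, the bonds that change, the level and the medium. It saw no number of the calculation: no energy, no distance, no bond order.

We write the step on the board as `C/[C:5]([CH3:2])=[C:6](\C)[C:4](c1ccc(C#N)cc1)=[O:9]>>C[C:5](=[CH2:2])/[C:6](C)=[C:4](/c1ccc(C#N)cc1)[OH:9]`.

The step drawn here, read from left to right, is a [1,5] sigmatropic shift of hydrogen from a methyl group, cis to the carbonyl group, to the oxygen of an enone or enal, giving a dienol.

Let us read the drawing slowly. On the left, C4 carries the carbonyl oxygen O9 and an aryl ring with a cyano group in the para position. C4 is bonded to C6, C6 is double-bonded to C5, and C5 carries the methyl carbon C2, which holds H2. C5 and C6 each carry a further methyl group. At the hydrogen, H2-C2 breaks and H2-O9 forms. In the drawn skeleton, C2-C5 rises to a double bond, C6-C4 rises to a double bond, C5-C6 drops to a single bond and C4-O9 drops to a single bond.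

Now the forecaster's reasoning, from those drawings alone. The forecaster reasoned that the hydrogen would have to pass through a nearly linear arrangement on its way across. It argued that the cleavage of the carbon-hydrogen bond would be poorly repaid by the forming oxygen-hydrogen bond at the transition state. Both arguments would bear on the barrier. The forecaster thought that the methyl groups on C5 and C6 would twist the carbonyl somewhat out of conjugation, which would ease the shift. It reasoned that the cyano-bearing ring on C4 would make O9 a somewhat weaker proton acceptor, and that this would work the opposite way. It expected these group effects to be of second order. The forecaster judged the dienol to be a tautomer of higher energy than the ketone, and it reasoned that the transition state should sit on the product side. It expected H2-C2 to be well stretched and H2-O9 nearly formed. The forecaster concluded that the transition state would be late. It also guessed a figure for the barrier and a distance for each of H2-C2 and H2-O9.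

Now we open the calculation and go to the transition state, which has a single imaginary frequency of 1757i cm-1. The path has a single stage.

We take the carbon end of the moving hydrogen. The reactant has H2-C2 measuring 1.09 Å at the reactant end of the path, and the optimised structure has H2-C2 measuring 1.38 Å at the transition state. The forecast of 1.38 Å for H2-C2 turned out exactly right, which counts as a hit.

On the oxygen side we find H2-O9 measuring 1.24 Å. The forecast of 1.28 Å for H2-O9 turned out 0.04 Å too long, which counts as a hit. Next comes H2-O9 measuring 0.97 Å at the product end of the path.

We can now ask how far the bonds have come. Here the bond orders are of Wiberg's kind, in the IAO basis and the charges are IAO charges, at B3LYP-D3(BJ)/def2-SVP. For the two bonds to H2 we find H2-C2 with a bond order of 0.44 at the transition state and H2-O9 with a bond order of 0.41. H2-C2 stands at 56% of its change in bond order, and H2-O9 stands at 51% of its change in bond order. The two forming and breaking bonds have made 53% of their change in bond order on average, and the calculation assigns a synchronicity of 0.95 at the transition state. The blind forecast that the transition state would be late does not hold: the saddle point is central. H2-C2 and H2-O9 are about equally far along at the transition state.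

We look once more at the motion itself. H2-O9 makes up 55% of the stretching of the two forming and breaking bonds in the imaginary mode, and H2-C2 makes up 45% of the stretching of the two forming and breaking bonds in the imaginary mode.

Let us turn to the skeleton. The bonds of the carbon chain show C2-C5 with a bond order of 1.37 at the transition state, C6-C4 with a bond order of 1.36 and C5-C6 with a bond order of 1.34. Beside them we write C4-O9 with a bond order of 1.37.

Charges go on the board next, atom by atom. For the migrating hydrogen we find 0.15 e on H2 at the reactant end of the path and then 0.27 e on H2 at the transition state. The carbon it leaves shows -0.39 e on C2 at the reactant end of the path and then -0.46 e on C2 at the transition state. The oxygen that receives it shows -0.41 e on O9 at the reactant end of the path and then -0.45 e on O9 at the transition state.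

Only now do we come to the energies. Unless the sentence names something else, read every energy as electronic energy at ωB97M-V/def2-TZVP on geometries from B3LYP-D3(BJ)/def2-SVP in the gas phase and every barrier as measured from the reactant at its lowest located minimum. Between the two ends of the step the calculation has a reaction energy of 10.0 kcal/mol in electronic energy between the reactant and the product, each at its lowest located minimum at ωB97M-V/def2-TZVP//B3LYP-D3(BJ)/def2-SVP in the gas phase. For the height of the step we write down a 31.5 kcal/mol barrier in electronic energy above the reactant at its lowest located minimum at ωB97M-V/def2-TZVP//B3LYP-D3(BJ)/def2-SVP in the gas phase. The blind forecast of 38.0 kcal/mol for the barrier in electronic energy above the reactant at its lowest located minimum at ωB97M-V/def2-TZVP//B3LYP-D3(BJ)/def2-SVP in the gas phase turned out 6.5 kcal/mol too high.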